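`[H]/N=[CH:9]\CC(C)N.O=[C:2]=[CH2:3]`

The imine carbon C9 carries the hydrogen H9, a doubly bonded nitrogen with its own hydrogen, and a methylene group; the ketene offers C2, doubly bonded to oxygen and to C3, and C3 carries two hydrogens: `[H]/N=[CH:9]\CC(C)N.O=[C:2]=[CH2:3]>>[H]/N=[C:9](\CC(C)N)[C:2](=O)[CH3:3]`. In this step, as in every member of its class, a carbon-carbon bond forms, a carbon-hydrogen bond forms, a carbon-hydrogen bond breaks and a carbon-carbon double bond becomes a single bond; the members are steps that start from two molecules, all from a public data set and recomputed here. In the steps of one class the same bonds change and the same ones share an atom; the members have at most 10 non-hydrogen atoms. The imine is an open chain: the methylene group on C9 leads to a carbon bearing a methyl group and a primary amino group. Between the two molecules, C2-C9 forms, and this new bond joins the central ketene carbon to the imine carbon. C9-H9 breaks, and H9 passes to the terminal ketene carbon, where C3-H9 forms. C3-C2 drops to a single bond. At the saddle point the reacting atoms C2, C3, H9 and C9 form a ring of four atoms. New in the product is a methyl ketone attached at the imine carbon: C2 now bears the oxygen, the methyl group built from C3 and the former H9, and C9, which holds C2 where H9 stood. Gas phase, electronic energies, barriers from the separated molecules; the geometries come from B3LYP-D3(BJ)/def2-SVP. At B3LYP/def2-SVP this step's barrier is 61.7 kcal/mol, at B3LYP-D3(BJ)/def2-SVP 55.8 kcal/mol: a move by -5.9 kcal/mol. In its class, 86 steps computed alike, the same change comes to -5.7 kcal/mol in the median and to between -7.4 kcal/mol and -4.2 kcal/mol in eight of ten: this step lies inside that span. For a next step of this class computed alike: add the class's median to the barrier at B3LYP/def2-SVP and allow for 1.7 kcal/mol: in eight of ten or more of these steps the sum lay that near the barrier at B3LYP-D3(BJ)/def2-SVP. Taken as it is, this step's barrier at B3LYP/def2-SVP misses the one at B3LYP-D3(BJ)/def2-SVP by 5.9 kcal/mol; with the median added the sum reads 56.0 kcal/mol and misses by 0.2 kcal/mol: within the allowance. This step is one of the 86 steps counted.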